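Hydroxyl and methyl groups line the reacting atoms of this step: `C/[CH:3]=[C:2](O)\[C:5](C)=[C:8](/C)O>>C[C@@H:3]1[C:2](O)=[C:5](C)[C@:8]1(C)O`.

In this step, as in every member of its class, a carbon-carbon bond forms, a carbon-carbon single bond becomes a double bond and two carbon-carbon double bonds become single bonds; the members are steps that start from one molecule, all from a public data set and recomputed here. The class takes in which changing bonds share an atom and leaves out all else in a structure; in size the members go up to 10 non-hydrogen atoms.

What do you have in the reactant? It is an open carbon chain with two double bonds, one between C2 and C3 and the other between C5 and C8, and the single bond C2-C5 links them into a diene. Now look at the two inner carbons of that diene: C2 carries a hydroxyl group and C5 a methyl group. And the two outer carbons? C3 carries one hydrogen and a methyl group, while C8 carries a methyl group and a hydroxyl group.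

Which bonds change? The outer carbons join, and the new bond C8-C3 forms. C2-C3 drops to a single bond, C8-C5 drops to a single bond, and C2-C5 rises to a double bond.

What is new in the product, `C[C:5]1=[C:2](O)[C@@H:3](C)[C@@:8]1(C)O`? You now have a four-membered carbon ring, and the hydroxyl group on C2 and the methyl group on C5 stand on its one double bond. C3 now bears three carbons and a hydrogen, C8 bears three carbons and a hydroxyl oxygen, and both are stereocentres as drawn.

Both barriers are electronic energies in the gas phase, counted from the minimum at the reactant end of the path, on geometries from B3LYP-D3(BJ)/def2-SVP. 41.6 kcal/mol at M06-2X/def2-TZVP, 39.7 kcal/mol at ωB97M-V/def2-TZVP: this step's barrier moves by -1.9 kcal/mol between the two. Among the 388 steps of its class computed alike the median move is -1.5 kcal/mol; between -1.9 kcal/mol and -1.1 kcal/mol lie eight of ten: this step lies at the lower edge of that span. The rule to carry over to a next step of this class computed alike: barrier at M06-2X/def2-TZVP plus the class's median gives the barrier at ωB97M-V/def2-TZVP, within 0.4 kcal/mol for eight of ten or more of the steps counted. Taken as it is, this step's barrier at M06-2X/def2-TZVP misses the one at ωB97M-V/def2-TZVP by 1.9 kcal/mol; the sum with the median, 40.1 kcal/mol, is 0.4 kcal/mol off, within the allowance. The 388 steps counted include this step.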